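Start with the drawing, `C[C:4](C)=[N+:2]=[N-:5].C[C:6]#[C:1]CC#N>>C[C:4]1(C)[N:2]=[N:5][C:1](CC#N)=[C:6]1C`: C4 carries two methyl groups, C6 a methyl group and C1 a cyanomethyl group. N2 is the middle atom of the chain C4, N2, N5, and N5 is its terminal atom, with nothing else attached. C1 and C6 are the two ends of the triple bond. Partner A is `C[C:4](C)=[N+:2]=[N-:5]`, which bears N2, C4 and N5, and partner B is `C[C:6]#[C:1]CC#N`, which bears C1 and C6.

The step drawn here, read from left to right, is a 1,3-dipolar cycloaddition of a diazo compound to an alkyne.

Two bonds form, C4-C6 and N5-C1. The product ring holds five atoms: C4, N2, N5, C1 and C6. C4-N2 drops to a single bond, and C6-C1 is drawn triple in the alkyne and double in the product.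

What would one expect from these structures? The forecaster pictured C4 as the electron-rich end of the dipole and N5 as the electrophilic end. It reasoned that the main interaction would be C4 donating into the alkyne. The forecaster reasoned that the nitrile one carbon away from C1 would pull only mildly, and that C6 would be the slightly better acceptor for C4. It expected C4-C6 to run ahead of N5-C1 at the transition state. C4-C6 should therefore be the shorter of the two forming distances there, and N5-C1 should be the longer. The forecaster judged this alkyne a poor dipolarophile, and it expected a moderate barrier above the complex of the two partners.

Now the calculation. The path runs in one stage, and the saddle point has a single imaginary frequency of 408i cm-1. How long are the two forming bonds there? The optimised structure has 2.34 Å for C4-C6 and 2.29 Å for N5-C1 at the transition state. The forecast of 2.25 Å for C4-C6 came out 0.09 Å too short, which counts as a hit. The forecast of 2.45 Å for N5-C1 came out 0.16 Å too long.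

Next, how far has each bond changed? The charges are IAO charges and the bond orders are of Wiberg's kind, in the IAO basis, at B3LYP-D3(BJ)/def2-SVP. C4-C6 stands at 26% of its change in bond order at the transition state, and N5-C1 stands at 22% of its change in bond order. On average the two forming bonds stand at 24% of their change in bond order, and this is an early transition state. The drawn bonds of the partners appear as C4-N2 with a bond order of 1.29 at the transition state, C6-C1 with a bond order of 2.51 and N2-N5 with a bond order of 2.27. For the two new bonds, the bond order of C4-C6 at the transition state, 0.26, and that of N5-C1, 0.24, are about the same, with a synchronicity of 0.90 at the transition state. On their relative progress, the blind forecast that C4-C6 would be further along than N5-C1 at the transition state stays open: the calculation does not settle it.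

Then the energy. The setting, unless another is named: free energy (low modes after Grimme, 1 M), PBE0-D3(BJ)/def2-TZVP//B3LYP-D3(BJ)/def2-SVP, the gas phase, with a barrier measured from the complex of the two partners. The climb comes out as a barrier of 18.0 kcal/mol in free energy (low modes after Grimme, 1 M) above the complex of the two partners at PBE0-D3(BJ)/def2-TZVP//B3LYP-D3(BJ)/def2-SVP in the gas phase. The blind forecast of 21.0 kcal/mol for the barrier in free energy (low modes after Grimme, 1 M) above the complex of the two partners at PBE0-D3(BJ)/def2-TZVP//B3LYP-D3(BJ)/def2-SVP in the gas phase came out 3.0 kcal/mol too high.

What does it cost to bend each partner into shape? The 14.8 kcal/mol of electronic energy to distort partner A, the 11.1 kcal/mol of electronic energy to distort partner B and the electronic interaction energy of -16.1 kcal/mol between them add up to the barrier of 9.8 kcal/mol in electronic energy above the separated molecules at B3LYP-D3(BJ)/def2-SVP in the gas phase.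

And where does the step end? It closes with a reaction energy that comes to -51.7 kcal/mol in free energy (low modes after Grimme, 1 M) between the minima at the two ends of the path at PBE0-D3(BJ)/def2-TZVP//B3LYP-D3(BJ)/def2-SVP in the gas phase.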